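Notes to self on this one. What the forecaster could see: the structures, which bonds change, and what was being asked. What it could not see: any number from the calculation.

The step as drawn: `CC(C)C[C:5]1=[C:2](Cl)[CH2:4][O:8][C:1](=O)[CH2:7]1>>CC(C)C[C:5]([C:2](Cl)=[CH2:4])=[CH2:7].O=[C:1]=[O:8]`.

The step drawn here, read from left to right, is a retro-hetero-Diels-Alder loss of carbon dioxide from a 3,6-dihydro-2-pyranone to a diene.

Reading the structures: the reactant has a six-membered ring, with chlorine on one alkene carbon and an isobutyl group on the other. C1 carries the carbonyl oxygen, O8 links C1 to C4, and C7 links C1 to C5. C7-C1 breaks and C4-O8 breaks. C7-C5 rises to a double bond, C2-C4 rises to a double bond, and C5-C2 drops to a single bond. O8-C1 rises to a double bond in the carbon dioxide.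

The forecaster reasoned that both breaking bonds would have to be largely broken before the new pi bonds and the carbon dioxide paid anything back. The forecaster concluded that this cost would give the step its barrier. The forecaster thought that loss of carbon dioxide would help, but it judged that the diene would be only modestly conjugated. The reaction energy should then be close to neutral or somewhat uphill, and that should push the transition state toward the product side. The forecaster concluded that the transition state would be late. Both breaking bonds should be stretched at the saddle point, with C4-O8 the longer of the two.

Now the calculation, starting with the energies: unless something else is named, an energy here is an electronic energy at ωB97M-V/def2-TZVP on geometries from B3LYP-D3(BJ)/def2-SVP in the gas phase, and a barrier is counted from the minimum at the reactant end of the path. The climb to the saddle point comes out as a barrier in electronic energy above the minimum at the reactant end of the path at ωB97M-V/def2-TZVP//B3LYP-D3(BJ)/def2-SVP in the gas phase that comes to 45.8 kcal/mol.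

The blind forecast of 40.0 kcal/mol for the barrier in electronic energy above the minimum at the reactant end of the path at ωB97M-V/def2-TZVP//B3LYP-D3(BJ)/def2-SVP in the gas phase came out 5.8 kcal/mol too low.

Next comes a -0.6 kcal/mol reaction energy in electronic energy between the minima at the two ends of the path at ωB97M-V/def2-TZVP//B3LYP-D3(BJ)/def2-SVP in the gas phase.

Then the geometry, taking the carbon-carbon bond of the ring: the optimised structures go from a C7-C1 distance of 1.52 Å at the reactant end of the path to a C7-C1 distance of 1.76 Å at the transition state.

The forecast of 2.08 Å for C7-C1 came out 0.32 Å too long.

On the carbon-oxygen side, the path runs from a C4-O8 distance of 1.42 Å at the reactant end of the path to a C4-O8 distance of 2.18 Å at the transition state.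

The forecast of 2.20 Å for C4-O8 came out 0.02 Å too long, which counts as a hit.

What about the electrons? Here by bond order is meant the Wiberg bond order in the IAO basis, by charge the IAO charge, at B3LYP-D3(BJ)/def2-SVP. At the oxygen, the path takes us from O8 with a charge of -0.33 e at the reactant end of the path to O8 with a charge of -0.43 e at the transition state. The carbonyl carbon goes from C1 with a charge of 0.52 e at the reactant end of the path to C1 with a charge of 0.53 e at the transition state.

How far has each bond come at the saddle point? The two breaking bonds show a bond order of 0.62 for C7-C1 and a bond order of 0.29 for C4-O8. The other changing bonds show a bond order of 1.27 for C7-C5, a bond order of 1.50 for C2-C4 and a bond order of 1.51 for O8-C1, and the central ring bond stands at a bond order of 1.33 for C5-C2. C7-C1 has covered 35% of the way to its product bond order, and C4-O8 has covered 70% of the way to its product bond order. Along the path C4-O8 changes before C7-C1, and the path runs in one stage. The calculation assigns a synchronicity of 0.67 at the transition state. On average the two breaking bonds stand at 52% of their change in bond order at the transition state.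

The blind forecast that the transition state would be late does not hold: the saddle point is central.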